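`C1=[N:2][C@H:4]2[CH2:8][C@H:9]2O1`

Take nothing on trust here; begin with what the drawing itself shows. The atoms at which the bonds change form a ring of three: C4, C8 and C9, the cyclopropane of the reactant `C1=[N:2][C@H:4]2[CH2:8][C@H:9]2O1`. C4 carries the nitrogen N2, C9 carries the ring oxygen, and C8 is the methylene corner between them. The product is `C(O[CH:9]=[CH2:8])=[N+:2]=[CH-:4]`, an open chain with no ring left in it.

What has to happen to get from one drawing to the other? C8-C4 breaks. C9-C4 breaks as well. C8-C9 rises to a double bond and becomes the vinyl group on oxygen. N2-C4 rises to a double bond, and in the product N2 bears the positive formal charge and C4 the negative one. C4 leaves the three-membered ring altogether and stays attached to nitrogen alone.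

The drawings leave several things open. Do the two carbon-carbon bonds at C4 go together or one after the other? Where on the path does the transition state lie? How high is it? Is there a resting place on the way?

Two conventions must be fixed, or the numbers mean nothing. On how a bond is gauged, the bond orders are of Wiberg's kind, in the IAO basis. On energies, unless something else is named, an energy here is an electronic energy at B3LYP-D3(BJ)/def2-SVP in the gas phase, and a barrier is counted from the minimum at the reactant end of the path.

Now walk the path from the reactant end. The thing to look at near the start is the pair of bonds at C4: how long is each, and what has been paid so far? The calculation gives that 3% into the stretch of the path in which the bonds change, the electronic energy at B3LYP-D3(BJ)/def2-SVP in the gas phase stands at 7.1 kcal/mol above the minimum at the reactant end of the path; C8-C4 is 1.49 Å long (bond order 0.96), C9-C4 is 1.75 Å long (0.79).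

That is one point only, and a sceptic asks for the sequence over the whole path. According to the calculation, along the path C9-C4 changes before C8-C4. Where exactly does each bond pass its midpoint? For the bond to the oxygen-bearing carbon, C9-C4 is half changed at 26% of the stretch of the path in which the bonds change. For the bond to the methylene carbon, C8-C4 is half changed at 65% of that stretch.

With two events spread out like this, is there a minimum between them, a species that can be written down and named? The calculation finds that the path runs in two stages through a single transition state, with no minimum between them.

Next question: where is the top? In the calculation the transition state lies at 81% of the stretch of the path in which the bonds change, and judged by how far the bond changes have come, the transition state is late.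

How high is that top? The path's own answer is a barrier of 48.5 kcal/mol in electronic energy above the minimum at the reactant end of the path at B3LYP-D3(BJ)/def2-SVP in the gas phase. One functional is one opinion. What does a second one say on the same geometry? There the calculation gives a barrier of 57.6 kcal/mol in electronic energy above the minimum at the reactant end of the path at ωB97M-V/def2-TZVP//B3LYP-D3(BJ)/def2-SVP in the gas phase.

What remains is the far side of the saddle. There the things to check are the two distances from C4 to its former ring partners and the energy at the close of the bond changes. The calculation gives that 98% into the stretch of the path in which the bonds change, the electronic energy at B3LYP-D3(BJ)/def2-SVP in the gas phase stands at 47.3 kcal/mol above the minimum at the reactant end of the path; C8-C4 is 2.68 Å long (bond order 0.10), C9-C4 is 3.01 Å long (0.04).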